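At first sight of the two structures the forecaster reasoned that the alkene would be polarized. The methoxy group should donate electron density into the double bond, and the cyano group should withdraw it. The forecaster concluded that this alkene would be less electron poor than a bare cyanoalkene.

The step under discussion is `Cl[C:9]([CH:1]=[CH2:6])=[CH2:2].CO/[CH:7]=[CH:5]/C#N>>CO[C@H:7]1[CH2:2][C:9](Cl)=[CH:1][CH2:6][C@@H:5]1C#N`. The step drawn here, read from left to right, is a Diels-Alder reaction. Partner A is `[CH2:6]=[CH:1][C:9](=[CH2:2])Cl`, which bears C1, C2, C6 and C9, and partner B is `CO/[CH:7]=[CH:5]/C#N`, which bears C5 and C7. Partner A carries its chlorine on C9, which is joined to C1 and to the methylene end C2, while C1 is joined to the second methylene end, C6. Partner B carries the methoxy group on C7 and the cyano group on C5, and a double bond links these two carbons. As drawn, two bonds form, C6-C5 and C2-C7, and they close a six-membered carbon ring. In the same step C1-C9 rises to a double bond, while C6-C1, C9-C2 and C5-C7 each drop to a single bond. The methoxy group and the cyano group end on the neighbouring ring carbons C7 and C5, and the chlorine stays on C9.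

The forecaster argued that the methoxy group would deactivate the dienophile against a plain cyanoalkene, and it reasoned that the chlorine would do little to activate the diene. The forecaster concluded that neither group would do much to ease the climb for a thermal step. Charge flowing from the diene toward the dienophile should build negative character on C5 beside the cyano group. The forecaster inferred that C5 would lag and that C6-C5 would stay the longer of the two forming bonds. C2-C7 should be the shorter and the more advanced, as it would join an electron-rich diene terminus to the methoxy-bearing carbon. The forecaster pictured a transition state about midway along the path.

The calculation can now be taken point by point, beginning with the nature of the path. The saddle point has a single imaginary frequency of 541i cm-1, and the path runs in one stage.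

The height of the climb comes next. The setting, unless another is named: electronic energy, ωB97X-D/def2-SVP//B3LYP-D3(BJ)/def2-SVP, the gas phase, with a barrier measured from the separated molecules. The transition state computed for this step is the endo one. On the question of how the functional and basis bear on that height, one set of structures, the saddle point and the minima on both sides as optimised at B3LYP-D3(BJ)/def2-SVP, gives a barrier in electronic energy above the separated molecules in the gas phase of 19.3 kcal/mol at B3LYP-D3(BJ)/def2-SVP, 22.5 kcal/mol at M06-2X/6-311+G(d,p), 25.1 kcal/mol at ωB97M-V/def2-TZVP, 24.6 kcal/mol at ωB97X-D/6-311+G(d,p) and 23.5 kcal/mol at ωB97X-D/def2-SVP. The blind forecast of 21.0 kcal/mol for the barrier in electronic energy above the separated molecules at ωB97X-D/def2-SVP//B3LYP-D3(BJ)/def2-SVP in the gas phase came out 2.5 kcal/mol too low.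

The surrounding medium is the next question. In the polar case, going from the gas phase to the SMD (solvation model based on density) continuum model of acetonitrile at B3LYP-D3(BJ)/def2-SVP, in electronic energy, moves the barrier, counted from the separated molecules, by 0.2 kcal/mol: the two values count as about the same. In the nonpolar case, going from the gas phase to the SMD (solvation model based on density) continuum model of toluene at B3LYP-D3(BJ)/def2-SVP, in electronic energy, moves the barrier, counted from the separated molecules, by 0.2 kcal/mol: the two values count as about the same. The far side of the step, back in the gas phase, comes with a -46.9 kcal/mol reaction energy at ωB97X-D/def2-SVP//B3LYP-D3(BJ)/def2-SVP in the gas phase, in electronic energy, between the separate, relaxed molecules of the two sides.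

Reaching the saddle geometry costs each partner something, and the electronic distortion energy of partner B at B3LYP-D3(BJ)/def2-SVP in the gas phase, 14.4 kcal/mol, is smaller than that of partner A, 21.3 kcal/mol. Against these two costs stands an electronic interaction energy of -16.3 kcal/mol between the two distorted partners at the transition state at B3LYP-D3(BJ)/def2-SVP in the gas phase.

The geometry of the two forming bonds can now be read one bond at a time. The optimised structure has C6-C5 at 2.23 Å at the transition state. The forecast of 2.45 Å for C6-C5 came out 0.22 Å too long. For the other forming bond, the same structure shows C2-C7 at 2.25 Å. As regards this second distance, the forecast of 2.18 Å for C2-C7 came out 0.07 Å too short, which counts as a hit. For reference, the finished ring has C6-C5 at 1.54 Å at the product end of the path and C2-C7 at 1.53 Å.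

The last question is how far the bonding has travelled at the saddle point. Bond orders are Wiberg bond orders in the IAO basis and charges are IAO charges, at B3LYP-D3(BJ)/def2-SVP. The two new contacts carry a bond order of 0.36 for C6-C5 at the transition state and a bond order of 0.36 for C2-C7. In the carbon framework of partner A the calculation has a bond order of 1.35 for C1-C9, a bond order of 1.49 for C6-C1 and a bond order of 1.47 for C9-C2, and partner B has a bond order of 1.36 for C5-C7. Expressed as progress, C6-C5 stands at 36% of its change in bond order, and C2-C7 stands at 37% of its change in bond order. The two forming bonds have made 37% of their change in bond order on average. The blind forecast that the transition state would be central does not hold: the transition state is early.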